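What stands at the atoms that react? The step as drawn is `c1cc([C@H:3]2O[CH2:1][CH:7]=[CH:8]2)ccn1>>c1cc(-[c:3]2o[cH:1][cH:7][cH:8]2)ccn1.[H][H]`. The step drawn here, read from left to right, is a loss of dihydrogen from a five-membered ring (a 1,4-elimination across the ring).

What is the reactant? `[CH:7]1=[CH:8][C@@H:3](c2ccncc2)O[CH2:1]1` is a dihydrofuran: a five-membered ring of four carbons and one oxygen. Around the ring the order is C3, the oxygen, C1, C7 and C8, and C8 is bonded back to C3.

Which carbons carry the hydrogens that leave? They are C3 and C1, the two ring carbons bonded to the oxygen. C3 bears H3 and a pyridine ring, joined through the carbon opposite the pyridine nitrogen, and as drawn it is a stereocentre. C1 is a methylene carbon: it bears H1 and a second hydrogen, which stays on it.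

What stands next to these two carbons? The ring's double bond does, between C7 and C8. C8 is bonded to C3, C7 is bonded to C1, and each of the two bears one hydrogen.

Which bonds change at the hydrogens? H3-C3 breaks and C1-H1 breaks. H3-H1 forms, and the two atoms leave as dihydrogen, `[H][H]`.

Which bonds change among the ring carbons? C3-C8 rises to a double bond. C7-C1 rises to a double bond. C8-C7 drops to a single bond. The ring oxygen stays bonded to C3 and C1, and the pyridine ring stays bonded to C3.

What is new in the product? `[cH:7]1[cH:1]o[c:3](-c2ccncc2)[cH:8]1` is a furan with the pyridine ring at C3. C3 now carries no hydrogen, and C1 carries one.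

Both barriers are electronic energies in the gas phase, counted from the reactant at its lowest located minimum, on geometries from B3LYP-D3(BJ)/def2-SVP. Between B3LYP-D3(BJ)/def2-SVP and ωB97M-V/def2-TZVP this step's barrier moves by +3.6 kcal/mol: from 48.5 kcal/mol to 52.1 kcal/mol. That move has a median of +2.8 kcal/mol in its class (149 steps computed alike) and runs from +2.2 kcal/mol to +3.6 kcal/mol in eight of ten: this step lies at the upper edge of that span. A next step of this class computed alike: its barrier at B3LYP-D3(BJ)/def2-SVP plus the class's median, give or take 0.8 kcal/mol, is what to expect at ωB97M-V/def2-TZVP: it held in eight of ten or more of these steps. On this step itself 48.5 kcal/mol with the median added gives 51.3 kcal/mol, 0.8 kcal/mol from the 52.1 kcal/mol at ωB97M-V/def2-TZVP: within that allowance.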